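`CO[C:2]1=[CH:4][C:1](=O)[C@@H:9]1CC#N>>CO/[C:2]([CH:4]=[C:1]=O)=[CH:9]/CC#N`

`CO[C:2]1=[CH:4][C:1](=O)[C@H:9]1C(F)F>>CO/[C:2]([CH:4]=[C:1]=O)=[CH:9]/C(F)F`

The two reactions shown share their class: either one, taken from left to right as drawn, is an electrocyclic ring opening of a cyclobutenone to a vinylketene.

What stays the same in both reactions is the frame on the left-hand side: a four-membered carbon ring of C1, C4, C2 and C9, with a carbonyl oxygen on C1, a methoxy group on C2 and a hydrogen on C4, and with C9 as the one saturated ring atom, bonded to C1 and C2. The right-hand side of each reaction holds no ring: it is an open chain in which C1 is a ketene carbon at the end of the chain and C9 is an alkene carbon. The C1-C9 bond breaks. C1-C4 rises to a double bond. C2-C9 rises to a double bond. C4-C2 drops to a single bond. The one group that is changed stands on C9, on both sides of each reaction, and C9 is an atom whose bonds change. In the cyanomethyl member this group is a methylene carbon carrying a cyano group; in the difluoromethyl member it is a carbon carrying two fluorines and a hydrogen.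

Lower means further towards the negative; at 1.0 kcal/mol or less apart, two reaction energies are too close to call; what is compared throughout is the reaction energy at B3LYP-D3(BJ)/def2-SVP in the gas phase; for both members the reaction energy is taken between the reactant and the product, each at its lowest located minimum, right-hand side less left-hand side; neither kind of energy has structures of its own: structures and harmonic frequencies are those of B3LYP-D3(BJ)/def2-SVP; in the zero-point-corrected energy each molecule's electronic energy is raised by the zero-point energy of its harmonic vibrations.

The cyanomethyl member's reaction energy in electronic energy amounts to 2.2 kcal/mol, the difluoromethyl member's to 1.2 kcal/mol, 1.0 kcal/mol from each other: no lower member is named.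

In the zero-point-corrected energy the reaction energy of the cyanomethyl member is 1.1 kcal/mol and that of the difluoromethyl member 0.0 kcal/mol, so that the difluoromethyl member lies 1.1 kcal/mol lower.

The difference, the difluoromethyl member's reaction energy less the cyanomethyl member's, is what a formal exchange would cost or give: the difluoromethyl member's reaction forwards together with the cyanomethyl member's backwards.

On going from electronic energy to the zero-point-corrected energy the reaction energy of the cyanomethyl member shifts by -1.1 kcal/mol, the one of the difluoromethyl member by -1.2 kcal/mol; with its sign, the difference is -1.0 kcal/mol before and -1.1 kcal/mol after the change, 0.1 kcal/mol apart.

From 256 reactions of this class 275 pairs were formed and counted: a pair's difference changes by a median of 0.2 kcal/mol, against 1.1 kcal/mol for a reaction energy alone, both as sizes; in eight pairs out of ten the change is 0.4 kcal/mol or less; ranking is possible in electronic energy for 198 pairs: in the zero-point-corrected energy the ranking comes out the same in 193, opposite in none, too close to call in 5; this pair is one of the pairs counted for the class.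

If a pair is a new one of this class, the difference in electronic energy serves as the estimate in the zero-point-corrected energy, to within 0.4 kcal/mol eight times out of ten; the lower member stays the lower in 193 of 198 pairs that can be ranked; single reaction energies are shifted at least twice as much, 1.1 kcal/mol against 0.2 kcal/mol in the median; the 0.4 kcal/mol reflects how the differences scatter, not how accurate the harmonic treatment is.

This pair's own difference changes by 0.1 kcal/mol between the two settings, within the rule's 0.4 kcal/mol; the call is too close in electronic energy; in the zero-point-corrected energy the lower reaction energy belongs to the difluoromethyl member.

How often such an estimate holds was counted on some computed cases of the class; for further cases it may hold less often.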